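Notes to self on one step: `C(CC)N(c1ccncc1)n1ccc([CH:6]=[O:3])c1.C1C[C@@H]([C:10](=O)[OH:1])[N:9]([C:7]2=[CH:5]CCCC2)C1>>c1c(ccnc1)N(n1cc([C@@H:6]([C@@H:5]2CCCC/[C:7]2=[N+:9]2/CCC[C@H]2[C:10](=O)[O-:1])[OH:3])cc1)CCC`.

First thought on seeing the structures: the forecaster reasoned that the nucleophilic carbon C5 would attack the aldehyde carbon C6 while the acid would hand H1 to O3. It pictured one cyclic, concerted, asynchronous transition state. The forecaster reasoned that a bare alkoxide and iminium pair would be poor, so the proton should have to move substantially. The forecaster argued that the pyrrole nitrogen would donate through the ring into the carbonyl. That should make C6 less electrophilic and should cost conjugation on addition. The forecaster concluded that both effects would give a higher barrier. It reasoned that bringing two molecules together would add a free-energy cost on top of the electronic energy. The forecaster pictured C6-C5 as clearly shortened but not formed at the saddle point. It expected H1-O1 to be stretched, with the proton moving toward O3.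

The drawing shows an addition of a proline enamine to an aldehyde.

Now the drawn structures. The substrate carries its aldehyde on a pyrrole ring, and the ring nitrogen is bonded to a second nitrogen bearing a propyl group and a pyridine ring. The enamine has a six-membered carbocycle and a five-membered proline ring. C6-C5 forms, O3-H1 forms and H1-O1 breaks in the same step. C7-C5 falls to a single bond, N9-C7 becomes double, and C6-O3 turns into a single bond. In the product N9 carries a formal positive charge and O1 a formal negative charge.

Both energies and geometries were computed with OrbMol v2 (a neural network potential).

Barriers count from the separated molecules, as gas-phase free energy (low modes treated after Grimme, 298 K, 1 atm), unless said otherwise.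

This step carries an 8.9 kcal/mol reaction energy between the isolated, relaxed molecules of both sides. For the step itself the computation returns a barrier of 20.3 kcal/mol. The blind guess of 24.0 kcal/mol for the barrier proved 3.7 kcal/mol too high. The path was traced from one initial conformer.

Next, how far each bond has changed. GFN2-xTB provided the bond orders, of Wiberg's kind. The enamine part shows C7-C5 with a bond order of 1.28 in the transition structure and N9-C7 with a bond order of 1.40. The aldehyde group has C6-O3 with a bond order of 1.34, and the acid group has O1-C10 with a bond order of 1.29. The three bonds that form or break show C6-C5 with a bond order of 0.47, O3-H1 with a bond order of 0.30 and H1-O1 with a bond order of 0.53.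

Now the distances. The new carbon-carbon bond comes with a C6-C5 length of 1.59 Å at the path's product end and a C6-C5 distance of 1.95 Å in the transition structure. The guess of 1.95 Å for C6-C5 came out right to the printed digit.

On the receiving oxygen there is an O3-H1 distance of 0.99 Å at the path's product end and an O3-H1 distance of 1.32 Å at the saddle point. On the acid side there is an H1-O1 distance of 0.98 Å at the path's start and an H1-O1 distance of 1.11 Å at the saddle. The forecast of 1.15 Å for H1-O1 ended up 0.04 Å too long. The potential aims to copy ωB97M-V in def2-TZVPD. A shift fitted to DFT on similar steps lowered the energy of the saddle point by three tenths of a kcal/mol.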